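`CCC(=O)/[CH:3]=[CH:7]\[CH2:2][O:6][C:9]#[N:1]>>CCC(=O)[C@H:3]([CH:7]=[CH2:2])[N:1]=[C:9]=[O:6]`

`CC(C)O/[CH:3]=[CH:7]\[CH2:2][O:6][C:9]#[N:1]>>CC(C)O[C@@H:3]([CH:7]=[CH2:2])[N:1]=[C:9]=[O:6]`

The pair shown is made of two reactions of a single class: from left to right as drawn, a [3,3]-sigmatropic rearrangement of an allylic cyanate or thiocyanate to an isocyanate or isothiocyanate each time.

Same in both, the propanoyl member and the isopropoxy member: the left-hand side is an open chain, an allylic cyanate, running from the C7-C3 double bond to C2, then O6, then the cyano carbon C9, which is triple-bonded to N1. The right-hand side of each is an isocyanate: N1, C9 and O6 stand in a row, with N1 on C3, and C3 also carries a vinyl group made of C7 and its terminal methylene carbon C2.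

Bonds, told once for both: N1-C3 is the new bond, and O6-C2 breaks. C2-C7 rises to a double bond, and C7-C3 drops to a single bond. C9-O6 rises to a double bond. N1-C9, triple on the left-hand side, is double on the right-hand side.

The changed group: the propanoyl member has a propanoyl group, attached through its carbonyl carbon, and the isopropoxy member has an isopropoxy group, attached through its oxygen. On the left-hand side this group sits on C3, one end of the C7-C3 double bond. On the right-hand side it sits on C3 as well, the carbon that holds the new bond to N1. On both sides, then, it stands directly on an atom whose bonds change.

Lower means further towards the negative; at 1.0 kcal/mol or less apart, two reaction energies are too close to call; what is compared throughout is the electronic reaction energy at B3LYP-D3(BJ)/def2-SVP; the four numbers rest on the structures optimised in the gas phase; a reaction energy is, for both members, the difference between the reactant and the product, each at its lowest located minimum, left-hand side subtracted from right-hand side.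

The propanoyl member's reaction energy in the gas phase amounts to -28.6 kcal/mol, the isopropoxy member's to -25.0 kcal/mol; the two differ by 3.6 kcal/mol, with the propanoyl member the lower.

The reaction energies in a conductor-like polarizable continuum model of toluene are -27.5 kcal/mol (the propanoyl member) and -23.2 kcal/mol (the isopropoxy member): the propanoyl member is lower in reaction energy by 4.3 kcal/mol.

Run the isopropoxy member's reaction forwards and the propanoyl member's backwards, on paper: the energy of that exchange is the isopropoxy member's reaction energy less the propanoyl member's.

The shifts from the gas phase to the conductor-like model of toluene are +1.1 kcal/mol (the propanoyl member) and +1.8 kcal/mol (the isopropoxy member); the difference was +3.6 kcal/mol and becomes +4.3 kcal/mol: a change of 0.7 kcal/mol.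

For 205 pairs from 147 reactions of the class, one reaction energy shifts by 1.5 kcal/mol and a pair's difference by 0.2 kcal/mol (median sizes); in eight pairs out of ten the difference changes by 0.5 kcal/mol at most; a lower member can be named in the gas phase in 151 pairs: in the conductor-like model of toluene the same member is lower in 143, the other in none, and the call is too close in 8; this pair was itself counted.

Looking ahead to the next pair of this class, carry the difference in the gas phase over unchanged; eight times out of ten the difference in the conductor-like model of toluene lies within 0.5 kcal/mol of that; of the 151 ranked pairs the ranking survives in 143; one reaction energy alone shifts by 1.5 kcal/mol in the median, at least double the 0.2 kcal/mol of a difference; agreement between the two settings is counted; the accuracy of the continuum model is a separate matter.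

This pair's own difference changes by 0.7 kcal/mol between the two settings, outside the rule's 0.5 kcal/mol; the propanoyl member stays the lower member, in the gas phase and in the conductor-like model of toluene.

How often such an estimate holds was counted on some computed cases of the class; for further cases it may hold less often.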